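`[Cl:4][C:6][Cl:5].CC(C)(C(F)(F)F)[C:2]#[CH:1]>>CC(C)(C(F)(F)F)[C:2]1=[CH:1][C:6]1([Cl:4])[Cl:5]`

`[Cl:4][C:6][Cl:5].CC(C)(c1cccc(Cl)c1)[C:2]#[CH:1]>>CC(C)(c1cccc(Cl)c1)[C:2]1=[CH:1][C:6]1([Cl:4])[Cl:5]`

Taken from left to right as drawn, the one reaction is an addition of a singlet carbene to an alkyne (a cyclopropene forms) and so is the other.

One swap separates the two: the trifluoromethyl member has a trifluoromethyl group where the 3-chlorophenyl member has a 3-chlorophenyl group. Left-hand side, for both: two molecules. One is the carbene, whose carbon C6 carries the chlorine atoms Cl4 and Cl5. The other is a terminal alkyne, with C1 as the end carbon bearing the hydrogen and C2 as the inner alkyne carbon. Right-hand side, for both: one molecule, a cyclopropene, with C1, C2 and C6 as its three-membered ring. Two bonds form, C6-C1 and C6-C2. C6 has two bonds on the left and four on the right. C1-C2 is a triple bond on the left and a double bond on the right. That is all that goes, as drawn: one of the three bonds between C1 and C2, with no pair of atoms coming apart. Now for where the swapped group sits. C2 carries a quaternary carbon with two methyl groups on it, and the swapped group is that carbon's fourth substituent, on the left-hand side and on the right-hand side alike. That quaternary carbon is the atom next to C2, so the group stands one bond further off, on an atom whose drawn bonds stay as they are.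

Two reaction energies within 1.0 kcal/mol of each other are too close to call; otherwise the more negative one is named as the lower; the structures of reactants and products were optimised once, in the gas phase, and both media use them; neither the kind of energy nor the level changes: each number is an electronic reaction energy at B3LYP-D3(BJ)/def2-SVP; both reaction energies are defined alike: the difference between the separate, relaxed molecules of the two sides, with the left-hand side subtracted.

In the gas phase the reaction energy of the trifluoromethyl member is -74.4 kcal/mol and that of the 3-chlorophenyl member -74.4 kcal/mol, one and the same value to the tenth: no lower member is named.

In a conductor-like polarizable continuum model of acetonitrile, -73.3 kcal/mol is computed as the reaction energy of the trifluoromethyl member, -74.4 kcal/mol as that of the 3-chlorophenyl member; the two differ by 1.1 kcal/mol, with the 3-chlorophenyl member the lower.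

The difference, the 3-chlorophenyl member's reaction energy less the trifluoromethyl member's, is what a formal exchange would cost or give: the 3-chlorophenyl member's reaction forwards together with the trifluoromethyl member's backwards.

As the medium changes, the trifluoromethyl member's reaction energy shifts by +1.1 kcal/mol, the 3-chlorophenyl member's by 0.0 kcal/mol; the difference between the two changes by 1.1 kcal/mol, from 0.0 kcal/mol to -1.1 kcal/mol.

The count for this class covers 177 pairs built from 135 reactions: this change of medium shifts a reaction energy by 0.4 kcal/mol and the difference within a pair by 0.3 kcal/mol, median sizes; in eight pairs out of ten the difference changes by at most 0.7 kcal/mol; 79 pairs can be ranked in the gas phase, and in the conductor-like model of acetonitrile the ranking is unchanged in 67, reversed in none and lost, as too close, in 12; this pair was itself counted.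

If the pair is a new one of this class, take the difference in the conductor-like model of acetonitrile to be its value in the gas phase: within 0.7 kcal/mol of that value eight times out of ten; in 67 of the 79 ranked pairs the lower member stays the same; single reaction energies are shifted more, but less than twice as much: 0.4 kcal/mol against 0.3 kcal/mol in the median; what is measured is the change of medium, not the error of the continuum model.

This pair: a change of 1.1 kcal/mol in the difference, outside the 0.7 kcal/mol that covers eight pairs in ten; and a ranking is possible in the conductor-like model of acetonitrile (the 3-chlorophenyl member lower) but not in the gas phase.

How often such an estimate holds was counted on some computed cases of the class; for further cases it may hold less often.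

B3LYP-D3(BJ)/def2-SVP puts the gas-phase reaction energies too low: on the same geometries ωB97M-V/def2-TZVP gives -68.4 kcal/mol for the trifluoromethyl member and -68.4 kcal/mol for the 3-chlorophenyl member.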